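`[CoH:3]<-1(<-[C-:4]#[O+])(<-[CH2:6]=[CH:1]1c1c(c(-c2ccc(OC)cc2)no1)-c1ccc(cc1)OC)(<-[C-]#[O+])<-[P:2](c1ccccc1)(C)C`

The isoxazole ring with its methoxyphenyl groups and the ligands on cobalt other than the alkene and H3 come through the step untouched: `[CoH:3]<-1(<-[C-:4]#[O+])(<-[CH2:6]=[CH:1]1c1c(c(-c2ccc(OC)cc2)no1)-c1ccc(cc1)OC)(<-[C-]#[O+])<-[P:2](c1ccccc1)(C)C>>[Co:3](<-[P:2](C)(C)c1ccccc1)(<-[C-:4]#[O+])(<-[C-]#[O+])[CH2:6][CH2:1]c1c(-c2ccc(OC)cc2)c(-c2ccc(OC)cc2)no1`. Arrows mark ligand atoms that lend electrons to the metal, and arrows from neighbouring carbons stand for one side-on hold. The step is an insertion of an alkene into a cobalt-hydrogen bond that gives the linear alkyl. In the starting complex Co3 holds dimethylphenylphosphine and two carbon monoxide ligands. H3 and the alkene C1-C6 fill the remaining sites on Co3. The isoxazole is joined to C1 through the ring carbon next to its oxygen, and the neighbouring ring carbon and the carbon next to nitrogen each bear a para-methoxyphenyl group. The origin of energies and coordinates is a neural network potential, OrbMol v2; OrbMol v2 aims to copy ωB97M-V/def2-TZVPD, and a small network trained at that level on similar steps corrected both geometries and energies. The complex was computed as a singlet at all three points. At the start the alkene is already lined up with the bond from Co3 to H3. At the start P2 stands opposite H3 on Co3, and at the end it still stands opposite H3. C1-H3 forms, and Co3-H3 and Co3-C1 pass into an agostic contact. It is not drawn, but at the end H3 and C1 are still held by Co3, an agostic contact.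

The forecaster was given the structures, the type of step, the method and a remark on the start, but no number. The forecaster read the start as a saturated cobalt hydride whose carbon monoxide ligands loosened the hydride while the phosphine enriched the metal. It reasoned that little reorganisation remained beyond moving H3 off its seat on the metal, and that the spherical hydrogen orbital could bond toward metal and carbon at once, which suggested a modest barrier. It judged that the electron-poor isoxazole on C1 strengthened back-donation into the alkene, stabilising the start and adding slightly to the barrier, while the bulk of the ring and its neighbouring aryl mattered little. It weighed the lost metal-alkene bond, the lost conjugation between alkene and ring and the opened vacant site against the new carbon-hydrogen and cobalt-carbon bonds and a weak agostic contact, and expected a mildly uphill step. It reasoned further that such a step implied a somewhat late saddle point, though with the metal-hydrogen bond still largely intact.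

Gas-phase electronic energy is meant, counted from the starting form. The computation gives an activation barrier of 4.6 kcal/mol. A single initial conformer lies behind the barrier. The forecast of 10.5 kcal/mol for the barrier lay 5.9 kcal/mol too high. The step ends 3.4 kcal/mol above its start; the guess for the end minus the start, 4.0 kcal/mol, came out 0.6 kcal/mol too high. In one direction, forward or back, the barrier lies near the error of the method. Zero-point energy is missing from the electronic energies, and a hydrogen moves in this step.

The moving hydrogen comes first. C1-H3 is 1.59 Å in the transition state and 1.26 Å at the end; the guess for C1-H3 at the saddle, 1.68 Å, turned out 0.09 Å too long. Co3-H3 comes to 1.50 Å at the saddle point, against 1.48 Å at the start and 1.61 Å at the end; the guess for Co3-H3 at the saddle point, 1.53 Å, turned out 0.03 Å too long. The angle C6-Co3-H3 is 88° in the transition structure. The carbon frame of the new alkyl comes next. Co3-C1 is 2.14 Å at the start, 2.11 Å at the transition state and 2.14 Å at the end. Co3-C6 passes from 2.05 Å in the transition structure to 1.98 Å at the end. At the start C1-C6 is 1.38 Å, at the transition state 1.41 Å, at the end 1.47 Å. The ligands that stay on cobalt complete the picture. At the transition state Co3-P2 stands at 2.14 Å; it is 2.17 Å at the start and 2.12 Å at the end. At the start Co3-C4 is 1.77 Å, at the transition state 1.78 Å, at the end 1.81 Å. Forms with the ligands rearranged were not computed, and no other reactive group of the molecule was tested. The drawing fixed which carbon ends on cobalt, and the calculation did not choose it.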